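`[CH2:3]=[N+:1]=[N-:2].CC[N:7]=[C:6]=[S:8]`

C3-S8 and N2-C6 are the two bonds to be made in `[CH2:3]=[N+:1]=[N-:2].CC[N:7]=[C:6]=[S:8]>>CC/[N:7]=[C:6]1\[N:2]=[N:1][CH2:3][S:8]1`, and no atom pair drawn bonded on the left is parted on the right. The step drawn here, read from left to right, is a 1,3-dipolar cycloaddition of a diazo compound to an isothiocyanate. This way round at the carbon-sulfur double bond is computed here as a rival to the others; whether partners of these two kinds take it in an experiment is not said here.

The two partners are `[CH2:3]=[N+:1]=[N-:2]` and `CC[N:7]=[C:6]=[S:8]`. The diazo compound supplies C3, N1 and N2 as a chain of three atoms, with two hydrogens on C3, a formal positive charge on N1 and a formal negative charge on N2. The isothiocyanate supplies N7, C6 and S8, with C6 at the centre, doubly bonded to each neighbour, and the ethyl group on N7. C3-S8 joins the carbon end of the chain to sulfur, and N2-C6 joins the nitrogen end to the central carbon. C3-N1 drops to a single bond, and S8-C6 drops to a single bond. The drawing keeps a double bond between N1 and N2 and another between N7 and C6. The product `CC/[N:7]=[C:6]1\[N:2]=[N:1][CH2:3][S:8]1` carries no formal charges and has a five-membered ring. Its ring members are C3, N1, N2, C6 and S8, while N7 stands outside the ring on C6.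

What remains open lies on the path, and that needs a common footing. The level is B3LYP-D3(BJ)/def2-SVP in the gas phase and the energies are given in electronic energy, unless something else is named; a barrier is counted from the complex of the two partners. Throughout, bond orders are Wiberg bond orders in the IAO basis. The path has a single stage.

On that path the atoms to watch are the pairs C3 with S8 and N2 with C6. 23% into the stretch of the path in which the bonds change, the electronic energy at B3LYP-D3(BJ)/def2-SVP in the gas phase stands at 23.1 kcal/mol above the complex of the two partners; C3-S8 is 2.55 Å long (bond order 0.17), N2-C6 is 2.34 Å long (0.17). Where along this stretch does the transition state lie? The transition state comes at 43% of the stretch of the path in which the bonds change. How high does it stand? The climb comes out as a barrier in electronic energy above the complex of the two partners at B3LYP-D3(BJ)/def2-SVP in the gas phase that comes to 27.8 kcal/mol, with a barrier in electronic energy above the complex of the two partners at ωB97M-V/def2-TZVP//B3LYP-D3(BJ)/def2-SVP in the gas phase that comes to 28.8 kcal/mol beside it. How far have the two forming bonds come at the transition state? The two forming bonds have made 38% of their change in bond order at the transition state, on average: by that measure (under 40% early, over 60% late) it is early; where it lies on the way, in per cent of the stretch, is another measure.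

Then the same atoms, C3, S8, N2 and C6, come under view once more. 96% into the stretch of the path in which the bonds change, the electronic energy at B3LYP-D3(BJ)/def2-SVP in the gas phase stands at 0.9 kcal/mol below the complex of the two partners; C3-S8 is 1.91 Å long (bond order 0.95), N2-C6 is 1.58 Å long (0.90). The point at 96% of that stretch is not the path's end: its energy stands 4.6 kcal/mol above the minimum at the product end of the path. The calculation gives a reaction energy in electronic energy between the minima at the two ends of the path at B3LYP-D3(BJ)/def2-SVP in the gas phase that comes to -5.5 kcal/mol. This step's reaction energy is better taken from ωB97M-V/def2-TZVP, which on the same geometries gives -14.2 kcal/mol.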